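`Cl[c:9]1o[cH:7][cH:2][cH:1]1.COC(=O)[C:8](F)=[CH2:3]`

Two groups sit on C8 of each alkene partner, the ester group and a halogen, while C3 at the other end of the alkene is a bare methylene. In the furan `Cl[c:9]1[cH:1][cH:2][cH:7]o1`, C9 carries chlorine and stands next to the ring oxygen; C7, the other carbon bonded to that oxygen, carries hydrogen. Two bonds form, C9-C8 and C7-C3, and C1-C2 rises to a double bond, while C8-C3, C9-C1 and C7-C2 drop to single bonds. The one change between the two reactions is the halogen on C8: fluorine in the fluoro member, with `[CH2:3]=[C:8](F)C(=O)OC`, and chlorine in the chloro member, with `C=C(Cl)C(=O)OC`. That halogen stands on an atom that gains a bond. The two halogens therefore stand on the two ends of one forming bond.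

The forecaster reasoned that chlorine on the alkene would lower its acceptor orbital and would by itself favour the chloro member. Two effects were expected to weigh against this. The forecaster thought that the small fluorine would suffer less repulsion from the lone pairs near the ring oxygen and the chlorine on C9. The forecaster expected fluorine to stabilize a developing electron deficiency at C8 by lone-pair donation better than chlorine would. The forecaster concluded that the fluoro member would have the lower barrier with a stated gap.

What follows is electronic energy at ωB97M-V/def2-TZVP on geometries from B3LYP-D3(BJ)/def2-SVP in the gas phase wherever nothing else is named, with each barrier counted from the separated molecules. The blind forecast that the fluoro member would have the lower barrier does not hold: the barrier in electronic energy above the separated molecules at ωB97M-V/def2-TZVP//B3LYP-D3(BJ)/def2-SVP in the gas phase for the chloro member, 18.2 kcal/mol, is lower than that for the fluoro member, 19.6 kcal/mol. On the size of the gap, the blind forecast of 1.5 kcal/mol for the gap by which the fluoro member would lie below the other, both barriers taken in electronic energy above the separated molecules at ωB97M-V/def2-TZVP//B3LYP-D3(BJ)/def2-SVP in the gas phase, came out 2.9 kcal/mol too large. Set side by side, the barrier in electronic energy above the separated molecules at ωB97M-V/def2-TZVP//B3LYP-D3(BJ)/def2-SVP in the gas phase of the chloro member lies 1.4 kcal/mol below that of the fluoro member.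

The transition state of each member can now be taken bond by bond. By bond order is meant the Wiberg bond order in the IAO basis, by charge the IAO charge, at B3LYP-D3(BJ)/def2-SVP. The forming bond at the carbon that carries the halogen is the place to begin, and here C9-C8 at the transition state of the chloro member, 2.56 Å, is longer than that bond at the transition state of the fluoro member, 2.42 Å. The methylene end of the alkene meets C7 in the other forming bond, where C7-C3 at the transition state of the chloro member, 1.87 Å, is shorter than that bond at the transition state of the fluoro member, 1.93 Å. How the two bonds stand to each other is a question for each member alone. At the transition state of the fluoro member, C7-C3 is further along than C9-C8, and C7-C3 is further along than C9-C8 at the transition state of the chloro member. Along the path, the transition state is central in both members.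

The alkene carbons come next. At the halogen-bearing carbon, the charge on C8 at the transition state of the chloro member, -0.12 e, is more negative than that at the transition state of the fluoro member, 0.19 e. At the methylene carbon, the charge on C3 at the transition state of the fluoro member, -0.29 e, is more negative than that at the transition state of the chloro member, -0.25 e. On the furan side, the two members are about the same in the charge on C9 and the charge on C7, all at the transition state. Where the step ends, the reaction energy in electronic energy between the separate, relaxed molecules of the two sides at ωB97M-V/def2-TZVP//B3LYP-D3(BJ)/def2-SVP in the gas phase for the chloro member, -14.6 kcal/mol, is higher than that for the fluoro member, -15.9 kcal/mol. For comparison, the barrier in electronic energy above the separated molecules at B3LYP-D3(BJ)/def2-SVP in the gas phase for the chloro member, 12.3 kcal/mol, is lower than that for the fluoro member, 14.4 kcal/mol.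

And how does the barrier go with the C9-C8 distance at the transition state?

In this pair the lower barrier in electronic energy above the separated molecules at ωB97M-V/def2-TZVP//B3LYP-D3(BJ)/def2-SVP in the gas phase goes with the longer C9-C8 distance at the transition state.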